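Study notes, one step, drawn in full: `CC(C)[C@H]1[C@H](C)[C@H:9]2[CH:1]=[CH:4][C@@H:3]1[C:2](=O)[O:8]2>>O=[C:2]=[O:8].CC(C)[C@H]1[C@H](C)[CH:9]=[CH:1][CH:4]=[CH:3]1`.

First thought on seeing it: the bridged lactone should split in one event, with both bridge bonds going at once.

Before going on, read the drawing. The reactant contains a six-membered carbocycle. C3 and C9 are the bridgeheads, and a two-atom lactone bridge spans them: C2 carries the carbonyl oxygen and sits on C3, and O8 joins C2 to C9. The ring double bond is C1-C4, with C1 on C9 and C4 on C3. The isopropyl group sits on the ring carbon next to C3, and the methyl group sits on the ring carbon next to C9. On the right of the arrow stands a cyclohexadiene with those same two groups, and C2 and O8 have left as carbon dioxide. The drawing demands this: C3-C2 breaks and C9-O8 breaks. C1-C9 and C3-C4 rise to double bonds, C4-C1 drops to a single bond, and O8-C2 rises to a double bond.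

The step drawn here, read from left to right, is a retro-Diels-Alder loss of carbon dioxide from the bicyclic adduct of a 2-pyrone and an alkene.

Back to the forecast. The forecaster expected the two breaking bonds to stretch unequally. It reasoned that the carbon-oxygen bond would be polar and weaker here. The forecaster reasoned that the departing oxygen would carry charge stabilised by the incipient carbon dioxide. The forecaster argued that the stronger and less polar carbon-carbon bond would lag. It concluded that the carbon-oxygen bond would be appreciably longer at the saddle point. For the position of that saddle point, the forecaster reasoned that forming a conjugated diene and releasing a very stable linear molecule would give a large driving force. That should keep the transition state from being late, while the need to stretch two bonds should keep it from being very early. It concluded that the transition state would be central. The forecaster assumed that a fragmentation of a bicyclic lactone would need heat, and it inferred its barrier from that.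

Now the calculation. It locates a saddle point with a single imaginary frequency of 486i cm-1. Of the stretching of the two breaking bonds in the imaginary mode, C3-C2 makes up 61%.

Take the carbon-carbon bond along the path: the structures have a C3-C2 distance of 1.53 Å at the reactant end of the path and a C3-C2 distance of 1.78 Å at the transition state. The forecast of 2.05 Å for C3-C2 was 0.27 Å too long.

Over to the carbon-oxygen bond, where the optimised structures have a C9-O8 distance of 1.45 Å at the reactant end of the path and a C9-O8 distance of 2.22 Å at the transition state. The forecast of 2.30 Å for C9-O8 was 0.08 Å too long, which counts as a hit.

One convention for the electronic picture: bond orders are Wiberg bond orders in the IAO basis and charges are IAO charges, at B3LYP-D3(BJ)/def2-SVP. Around the ring, the saddle point carries a C3-C4 bond order of 1.27 at the transition state, a C1-C9 bond order of 1.44 and a C4-C1 bond order of 1.44. On the carbon dioxide side it has an O8-C2 bond order of 1.51. The bond order of C3-C2 at the transition state, 0.60, is larger than that of C9-O8, 0.25.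

How far have the two breaking bonds come? C3-C2 has covered 36% of the way to its product bond order at the transition state, and C9-O8 has covered 72% of the way to its product bond order. On average the two breaking bonds stand at 54% of their change in bond order. For the pair, the calculation has a synchronicity of 0.67 at the transition state. As for the path, the path has a single stage. The blind forecast that the transition state would be central holds: the transition state is central.

Energies next, with the convention up front: the level is M06-2X/def2-TZVP//B3LYP-D3(BJ)/def2-SVP in the gas phase and the energies are given in electronic energy, unless something else is named; a barrier is counted from the reactant at its lowest located minimum. Comparing the two ends of the step gives a reaction energy in electronic energy between the separate, relaxed molecules of the two sides at M06-2X/def2-TZVP//B3LYP-D3(BJ)/def2-SVP in the gas phase that comes to -1.6 kcal/mol. In electronic energy at this level, the driving force is smaller than the forecaster expected.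

Then the climb. The barrier in electronic energy above the reactant at its lowest located minimum in the gas phase, always with the saddle point and the minima on both sides as optimised at B3LYP-D3(BJ)/def2-SVP, comes to 31.7 kcal/mol at B3LYP-D3(BJ)/def2-SVP, 39.0 kcal/mol at ωB97M-V/def2-TZVP, 39.0 kcal/mol at ωB97X-D/def2-SVP, 37.0 kcal/mol at ωB97X-D/def2-TZVP and 39.6 kcal/mol at M06-2X/def2-TZVP. The blind forecast of 33.0 kcal/mol for the barrier in electronic energy above the reactant at its lowest located minimum at M06-2X/def2-TZVP//B3LYP-D3(BJ)/def2-SVP in the gas phase was 6.6 kcal/mol too low.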